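`COC(=O)[C:1](/[CH:7]=[N:8]/c1cccnc1)=[N+:9]=[N-:2]`

N8-N2 is the bond to make here, and you can find both atoms by their labels in this reaction: `COC(=O)[C:1](/[CH:7]=[N:8]/c1cccnc1)=[N+:9]=[N-:2]>>COC(=O)[c:1]1[cH:7][n:8](-c2cccnc2)[n:2][n:9]1`. As drawn, from left to right, this step is a ring closure of an alpha-diazoimine to a 1,2,3-triazole.

And the bond to break? There is none to break as drawn: the atoms of the reactant stay joined in one chain, and that chain closes on itself. What sits at C1? Three things: the methyl ester group, attached through its carbonyl carbon; the imine carbon C7; and the diazo group, whose inner nitrogen N9 carries the formal positive charge and whose terminal nitrogen N2 carries the formal negative charge. C7 bears one hydrogen and is double-bonded to N8. N8 bears a pyridine ring, joined through a carbon meta to the ring nitrogen.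

How large is the new ring? Count along the chain from N2 through N9, C1 and C7 to N8: there are five atoms, so the new bond closes a five-membered ring. As drawn, N8-C7 and C1-N9 drop to single bonds and C7-C1 rises to a double bond. In the product the formal charges are gone, and N8, with its pyridine ring, is a ring nitrogen bonded to N2 and C7. The ester group stands on ring carbon C1, and the hydrogen stands on ring carbon C7.

Geometries from B3LYP-D3(BJ)/def2-SVP; on them electronic energies in the gas phase, barriers from the reactant at its lowest located minimum. From B3LYP-D3(BJ)/def2-SVP to ωB97M-V/def2-TZVP this step's barrier goes from 7.4 kcal/mol to 10.1 kcal/mol: by +2.7 kcal/mol. Eight of ten of the 80 steps of its class computed alike show a move between +0.4 kcal/mol and +2.6 kcal/mol, with a median of +2.0 kcal/mol: this step lies over the upper end of that span. For a next step computed alike expect the barrier at ωB97M-V/def2-TZVP within 1.6 kcal/mol of its barrier at B3LYP-D3(BJ)/def2-SVP plus the class's median: eight of ten or more of the counted steps lay inside. If nothing is added, this step's barrier at B3LYP-D3(BJ)/def2-SVP is 2.7 kcal/mol off the one at ωB97M-V/def2-TZVP; the sum with the median, 9.4 kcal/mol, is 0.7 kcal/mol off, within the allowance; the allowance is the greater distance from the median to an end of the span, so a step past the end nearer the median may still lie within it. This step belongs to the 80 steps counted.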